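Here is the step: `CO[C:5](=[O:7])[CH-:3][N+:9]#[C:4]C[Si](C)(C)C>>CO[c:5]1[o:7][c:4](C[Si](C)(C)C)[n:9][cH:3]1`. One bond has to form, C4-O7. No bond breaks as drawn. C5-O7 drops to a single bond. C3-C5 rises to a double bond. C4-N9 goes from a triple bond to a double bond. The step drawn here, read from left to right, is a ring closure of a C-acyl nitrile ylide to an oxazole.

Now I look at what sits on these atoms. C5 and O7 belong to the ester group, and C5 also carries the methoxy group. C4 carries the trimethylsilylmethyl group. C3 has one hydrogen and the formal negative charge. N9 has the formal positive charge. The product ring has five atoms. It runs C5, O7, C4, N9, C3 and back to C5. The chain from O7 through C5, C3 and N9 ends at C4, so joining its two ends closes the ring.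

I write down what I have to settle. How far apart are O7 and C4 at the saddle point? How much of the new bond exists there? How far have the other three bonds moved? Which end of the new bond changes its charge? Is there an intermediate on the way? How high is the climb, and where does the step end? I take them in that order.

Distance comes next. The optimised structures show C4-O7 at 2.13 Å at the transition state and C4-O7 at 1.38 Å at the product end of the path.

A length alone gives me no measure of bonding, so I turn to bond orders. Charges are IAO charges and bond orders are Wiberg bond orders in the IAO basis, at B3LYP-D3(BJ)/def2-SVP. The new bond stands at a C4-O7 bond order of 0.29 at the transition state, and C4-O7 has covered 24% of the way to its product bond order. What about the other three bonds? I read a C3-C5 bond order of 1.31, a C4-N9 bond order of 2.12 and a C5-O7 bond order of 1.43.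

Now the charges, atom by atom. The carbon end has 0.08 e on C4 at the reactant end of the path, then 0.22 e on C4 at the transition state. The oxygen end has -0.53 e on O7 at the reactant end of the path, then -0.52 e on O7 at the transition state.

Where does the saddle point lie between reactant and product? This is an early transition state. Does an intermediate interrupt the path? The path runs in one stage.

That leaves the energies, and I fix the terms for them now. Here the level is ωB97M-V/def2-TZVP//B3LYP-D3(BJ)/def2-SVP in the gas phase, energies are told in electronic energy and a barrier is measured from the reactant at its lowest located minimum, save where something else is named. How high is the climb? The calculation gives a barrier that comes to 6.6 kcal/mol above the reactant at its lowest located minimum, in electronic energy at ωB97M-V/def2-TZVP//B3LYP-D3(BJ)/def2-SVP in the gas phase. Where does the step end? It ends with a reaction energy of -24.0 kcal/mol between the reactant and the product, each at its lowest located minimum, in electronic energy at ωB97M-V/def2-TZVP//B3LYP-D3(BJ)/def2-SVP in the gas phase.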